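`C1CC[S:9]CC1.C1CC1[CH2:3][Br:8]`

The sulfide is a six-membered ring of five carbon atoms and one sulfur atom. S9 is that sulfur, with a methylene group on either side of it and no formal charge. The other molecule has C3, a methylene carbon that carries Br8 on one side and a cyclopropyl group on the other.

What do these two molecules give? The reaction as drawn is `C1CC[S:9]CC1.C1CC1[CH2:3][Br:8]>>C1CC[S+:9]([CH2:3]C2CC2)CC1.[Br-:8]`.

Which bonds change? S9-C3 forms and C3-Br8 breaks. The drawn products carry a formal positive charge on S9 and a formal negative charge on Br8. As drawn, from left to right, this step is a bimolecular alkylation of a sulfide by an alkyl halide to a sulfonium salt.

From the structures alone, how high should the climb be? The forecaster pictured S9 attacking C3 from the side opposite Br8. The forecaster thought bromide a good leaving group. The cyclopropyl group should leave that approach open, and its bent bonds should help a partial positive charge at C3. The forecaster expected a barrier somewhat below that of a plain primary alkyl bromide with a thioether, and it expected the polar medium to bring the barrier down further.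

What should the balance of the whole step be? The forecaster reasoned that neutral molecules would give ions here. It expected the polar continuum to solvate the sulfonium cation and the small bromide anion well. The forecaster judged the new sulfur-carbon bond to be weaker than the carbon-bromine bond lost. The forecaster concluded that the step would end slightly downhill.

Now the climb itself. Unless something else is named, an energy here is an electronic energy at ωB97M-V/def2-TZVP on geometries from B3LYP-D3(BJ)/ma-def2-SVP (with p functions on hydrogen) in a conductor-like polarizable continuum model of acetonitrile, and a barrier is counted from the separated molecules; the geometries were optimised in that medium too. For this step the calculation gives a barrier in electronic energy above the separated molecules at ωB97M-V/def2-TZVP//B3LYP-D3(BJ)/ma-def2-SVP (with p functions on hydrogen) in a conductor-like polarizable continuum model of acetonitrile that comes to 15.4 kcal/mol. The blind forecast of 21.0 kcal/mol for the barrier in electronic energy above the separated molecules at ωB97M-V/def2-TZVP//B3LYP-D3(BJ)/ma-def2-SVP (with p functions on hydrogen) in a conductor-like polarizable continuum model of acetonitrile was 5.6 kcal/mol too high.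

What do other functionals make of the same structures? On the geometries optimised at B3LYP-D3(BJ)/ma-def2-SVP (with p functions on hydrogen), the saddle point's and those of the minima on both sides, the barrier in electronic energy above the separated molecules in a conductor-like polarizable continuum model of acetonitrile comes to 8.0 kcal/mol at B3LYP-D3(BJ)/ma-def2-SVP (with p functions on hydrogen), 15.6 kcal/mol at M06-2X/def2-TZVP, 13.0 kcal/mol at PBE0-D3(BJ)/def2-TZVP, 15.6 kcal/mol at ωB97X-D/def2-TZVP and 15.4 kcal/mol at ωB97M-V/def2-TZVP.

Where does the step lead? Past the saddle point the path reaches the sulfonium cation `C1CC[S+](CC2CC2)CC1` and bromide `[Br-]`. The path carries a -11.8 kcal/mol reaction energy in electronic energy between the minima at the two ends of the path at B3LYP-D3(BJ)/ma-def2-SVP (with p functions on hydrogen) in a conductor-like polarizable continuum model of acetonitrile. It also carries a -11.9 kcal/mol reaction energy in electronic energy between the minima at the two ends of the path at ωB97M-V/def2-TZVP//B3LYP-D3(BJ)/ma-def2-SVP (with p functions on hydrogen) in a conductor-like polarizable continuum model of acetonitrile. The two sides have a -8.2 kcal/mol reaction energy in electronic energy between the separate, relaxed molecules of the two sides at ωB97M-V/def2-TZVP//B3LYP-D3(BJ)/ma-def2-SVP (with p functions on hydrogen) in a conductor-like polarizable continuum model of acetonitrile. The blind forecast of -3.0 kcal/mol for the reaction energy in electronic energy between the separate, relaxed molecules of the two sides at ωB97M-V/def2-TZVP//B3LYP-D3(BJ)/ma-def2-SVP (with p functions on hydrogen) in a conductor-like polarizable continuum model of acetonitrile was 5.2 kcal/mol too high.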